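`[CH3:9][OH:1].COC[C:3](c1ccccn1)=[O:8]`

The bonds to be made are H9-C3 and H1-O8, the bonds to be broken H9-C9 and O1-H1, in `[CH3:9][OH:1].COC[C:3](c1ccccn1)=[O:8]>>[CH2:9]=[O:1].COC[C@H:3](c1ccccn1)[OH:8]`.

As drawn, from left to right, this step is an uncatalysed transfer of two hydrogens from an alcohol to a carbonyl group.

Which molecule gives up the hydrogens? It is methanol, `[CH3:9][OH:1]`. Its carbon C9 bears three hydrogens, and H9 is the one of these that takes part. Its oxygen O1 bears H1. C9 and O1 are joined by a single bond, and the molecule carries no formal charge.

Which molecule receives them? It is the ketone `COC[C:3](=[O:8])c1ccccn1`, also neutral as drawn. C3 is doubly bonded to O8 and bears no hydrogen, and O8 has no other neighbour. The two remaining neighbours of C3 are a methylene carbon, which carries a methoxy group, and a carbon of a pyridine ring, the ring carbon next to the ring nitrogen. The pyridine ring has six atoms, one of them nitrogen.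

What happens at each reacting atom? H9-C9 breaks and H9-C3 forms, so H9 passes from carbon to carbon. O1-H1 breaks and H1-O8 forms, so H1 passes from oxygen to oxygen. C9-O1 rises to a double bond. C3-O8 drops to a single bond. No bond of the pyridine ring or of the methoxy group changes.

What is new in the products? One is formaldehyde, `[CH2:9]=[O:1]`, with C9 doubly bonded to O1. The other is the alcohol `COC[C@@H:3]([OH:8])c1ccccn1`, where C3 now bears the former H9 and a hydroxyl group of O8 and the former H1, and is a stereocentre, drawn as one enantiomer.

Gas phase, electronic energies, barriers from the separated molecules; the geometries come from B3LYP-D3(BJ)/def2-SVP.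

Between B3LYP/def2-SVP and B3LYP-D3(BJ)/def2-SVP this step's barrier moves by -5.3 kcal/mol: from 28.5 kcal/mol to 23.2 kcal/mol.

Over 92 steps of the class, computed alike, that change has a median of -5.1 kcal/mol; its middle eight tenths run from -6.5 kcal/mol to -4.1 kcal/mol: this step lies inside that span.

For a next step of this class computed alike: add the class's median to the barrier at B3LYP/def2-SVP and allow for 1.4 kcal/mol: in eight of ten or more of these steps the sum lay that near the barrier at B3LYP-D3(BJ)/def2-SVP.

On this step itself 28.5 kcal/mol with the median added gives 23.4 kcal/mol, 0.2 kcal/mol from the 23.2 kcal/mol at B3LYP-D3(BJ)/def2-SVP: within that allowance; without the median added the miss is 5.3 kcal/mol; this step is itself among the 92 steps counted. With the geometries unchanged, a better level, ωB97M-V/def2-TZVP, gives this step a barrier of 32.1 kcal/mol.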